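Which bonds change in `F[C:13]1=[CH:9][CH2:10][CH2:3][CH:7]=[CH:4]1.Cl[C:6]#[CH:2]>>F[c:13]1[cH:9][cH:10][cH:3][cH:7][cH:4]1.Cl[CH:6]=[CH2:2]`, and how high is the barrier of this step? In `F[C:13]1=[CH:9][CH2:10][CH2:3][CH:7]=[CH:4]1` the reacting carbons C10 and C3 are two neighbouring methylene groups of the six-membered ring; C9 stands next to C10 and C7 next to C3, and the fluorine sits on C13, one atom beyond C9. In `[CH:2]#[C:6]Cl` the reacting carbons are the two ends of the triple bond: C6 bears chlorine and C2 bears one hydrogen. As drawn, from left to right, this step is a transfer of two hydrogens from a cyclohexadiene to an alkyne, drawn as one step. The hydrogens concerned are H10 on C10 and H3 on C3. H10-C10 breaks and H10-C2 forms; C3-H3 breaks and H3-C6 forms. C2-C6 drops from a triple to a double bond, while C10-C3, C10-C9, C3-C7 and C4-C13 gain double-bond character. The ring comes out as the benzene ring of `F[c:13]1[cH:9][cH:10][cH:3][cH:7][cH:4]1`, in which C10 and C3 each now bear one hydrogen. The alkyne comes out as `[CH2:2]=[CH:6]Cl`, whose C6 bears chlorine and the former H3 and whose C2 bears the former H10 and one further hydrogen. Electronic energies in the gas phase, barriers from the separated molecules; both levels on geometries from B3LYP-D3(BJ)/def2-SVP. This step's barrier reads 27.0 kcal/mol at B3LYP/def2-SVP and 21.9 kcal/mol at B3LYP-D3(BJ)/def2-SVP, a move by -5.1 kcal/mol. Eight of ten of the 46 steps of its class computed alike show a move between -6.9 kcal/mol and -4.4 kcal/mol, with a median of -5.3 kcal/mol: this step lies inside that span. For a next step of this class computed alike, add the class's median to its barrier at B3LYP/def2-SVP and allow 1.6 kcal/mol either way for the barrier at B3LYP-D3(BJ)/def2-SVP: of the steps counted, eight of ten or more bear that out. With nothing added this step's barriers at B3LYP/def2-SVP and at B3LYP-D3(BJ)/def2-SVP lie 5.1 kcal/mol apart; the sum comes to 21.7 kcal/mol with the median, 0.2 kcal/mol away: within the allowance. The 46 steps counted include this step. On the same geometries the more reliable ωB97M-V/def2-TZVP gives this step a barrier of 32.8 kcal/mol.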